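From `O=c1o[cH:8][cH:2][cH:1][c:5]1C(F)(F)F.CS[C:4]#[C:7]C>>CS[C:4]1=[C:7](C)[C@@H:8]2OC(=O)[C@@:5]1(C(F)(F)F)[CH:1]=[CH:2]2`, the bonds to make and to break can be read off by their atom labels. The step drawn here, read from left to right, is a Diels-Alder reaction of a 2-pyrone with an alkyne.

The bonds to make are C5-C4 and C8-C7, two new carbon-carbon single bonds that join the two molecules. No bond has to break outright: every other change is a change of bond order between carbon atoms that stay joined. The pyrone `O=c1o[cH:8][cH:2][cH:1][c:5]1C(F)(F)F` is a six-membered ring of one oxygen atom and five carbon atoms, and it is a cyclic ester. Going round from the ring oxygen, the carbons are C8, C2, C1, C5 and then the carbonyl carbon. As drawn, the ring has its double bonds at C5-C1 and C2-C8, with the single bond C1-C2 between them. C8 carries a hydrogen and is bonded to the ring oxygen. C2 and C1 each carry a hydrogen. C5 carries the trifluoromethyl group and is bonded to the carbonyl carbon. The alkyne `C[C:7]#[C:4]SC` has its triple bond between C4 and C7; C4 carries a methylthio group, attached through sulfur, and C7 carries a methyl group. The alkyne carbon with the sulfur group bonds to C5, and the one with the methyl group bonds to C8. C5-C1 drops to a single bond, C2-C8 drops to a single bond, C1-C2 rises to a double bond, and C4-C7 drops to a double bond. The product `CS[C:4]1=[C:7](C)[C@H:8]2[CH:2]=[CH:1][C@:5]1(C(F)(F)F)C(=O)O2` has a new six-membered all-carbon ring, made up of C5, C4, C7, C8, C2 and C1, and the ester link of the old pyrone now bridges C5 and C8. C5 now bears four carbon neighbours, and C8 bears its hydrogen, the ester oxygen, C2 and C7.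

Both barriers are electronic energies in the gas phase, counted from the separated molecules, on geometries from B3LYP-D3(BJ)/def2-SVP. At M06-2X/def2-TZVP this step's barrier is 24.2 kcal/mol, at ωB97M-V/def2-TZVP 23.9 kcal/mol: a move by -0.3 kcal/mol. Among the 77 steps of its class computed alike the median move is -0.6 kcal/mol; between -0.9 kcal/mol and +0.1 kcal/mol lie eight of ten: this step lies inside that span. In eight of ten or more of these steps the class's median, added to the barrier at M06-2X/def2-TZVP, gave the barrier at ωB97M-V/def2-TZVP to within 0.7 kcal/mol: on a next step of the class computed alike allow for that much. For this step too the sum came within the allowance: 23.6 kcal/mol, 0.3 kcal/mol from its barrier at ωB97M-V/def2-TZVP; without the median added the miss is 0.3 kcal/mol; this step is itself among the 77 steps counted.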